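`[CH:2]#[CH:9].c1ccc2c(c1)O[B:6]([Br:4])O2`

The bonds to be made are C2-B6 and C9-Br4, and the bond to be broken is B6-Br4, in the reaction `[CH:2]#[CH:9].c1ccc2c(c1)O[B:6]([Br:4])O2>>c1ccc2c(c1)O[B:6](/[CH:2]=[CH:9]\[Br:4])O2`. As drawn, from left to right, this step is a haloboration of an alkyne, boron and the halogen adding to one side over four centres. The left side holds two molecules. In `[CH:2]#[CH:9]` the carbon atoms C2 and C9 are joined by a triple bond, and each carries one hydrogen. In `[Br:4][B:6]1Oc2ccccc2O1` the boron atom B6 carries Br4 and two oxygen atoms, and these oxygens close a five-membered ring with B6 and two carbons of a benzene ring. That ring stays intact on the right side, where B6 carries C2 in place of Br4, and Br4 is bonded to C9. C2-C9 is drawn there as a double bond, and each of the two carbons keeps its hydrogen.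

The saddle point between these two sides and the minima on both sides were optimised at B3LYP-D3(BJ)/def2-SVP in gas phase, and every further level named below is a single point on those structures. How high is the barrier of this step? What is its reaction energy? And how far do the two numbers differ from one level to the next? The level is B3LYP-D3(BJ)/def2-SVP in the gas phase and the energies are given in electronic energy, unless something else is named; a barrier is counted from the separated molecules. The calculation gives a 23.4 kcal/mol barrier in electronic energy above the separated molecules at B3LYP-D3(BJ)/def2-SVP in the gas phase. The balance between the two sides comes to a -29.1 kcal/mol reaction energy in electronic energy between the separate, relaxed molecules of the two sides at B3LYP-D3(BJ)/def2-SVP in the gas phase.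

The next single point keeps the functional and exchanges the basis set. For the saddle point this yields a 22.0 kcal/mol barrier in electronic energy above the separated molecules at B3LYP-D3(BJ)/6-31G(d)//B3LYP-D3(BJ)/def2-SVP in the gas phase. The two sides of the equation are separated by a -31.1 kcal/mol reaction energy in electronic energy between the separate, relaxed molecules of the two sides at B3LYP-D3(BJ)/6-31G(d)//B3LYP-D3(BJ)/def2-SVP in the gas phase. Going from B3LYP-D3(BJ)/def2-SVP to B3LYP-D3(BJ)/6-31G(d)//B3LYP-D3(BJ)/def2-SVP, in electronic energy in the gas phase, lowers the barrier, counted from the separated molecules, by 1.4 kcal/mol.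

The following single point does the reverse, exchanging the functional and keeping the basis set. Here the step has a 20.9 kcal/mol barrier in electronic energy above the separated molecules at PBE0-D3(BJ)/def2-SVP//B3LYP-D3(BJ)/def2-SVP in the gas phase. For the two sides there is a -32.3 kcal/mol reaction energy in electronic energy between the separate, relaxed molecules of the two sides at PBE0-D3(BJ)/def2-SVP//B3LYP-D3(BJ)/def2-SVP in the gas phase. Going from B3LYP-D3(BJ)/def2-SVP to PBE0-D3(BJ)/def2-SVP//B3LYP-D3(BJ)/def2-SVP, in electronic energy in the gas phase, lowers the barrier, counted from the separated molecules, by 2.5 kcal/mol.

Two further levels exchange both the functional and the basis set, and these two share one basis set. The calculation arrives, for the saddle point, at a 29.9 kcal/mol barrier in electronic energy above the separated molecules at ωB97M-V/def2-TZVP//B3LYP-D3(BJ)/def2-SVP in the gas phase. Its balance of the two sides is a -23.7 kcal/mol reaction energy in electronic energy between the separate, relaxed molecules of the two sides at ωB97M-V/def2-TZVP//B3LYP-D3(BJ)/def2-SVP in the gas phase. Going from B3LYP-D3(BJ)/def2-SVP to ωB97M-V/def2-TZVP//B3LYP-D3(BJ)/def2-SVP, in electronic energy in the gas phase, raises the barrier, counted from the separated molecules, by 6.5 kcal/mol. The remaining level assigns the step a 30.6 kcal/mol barrier in electronic energy above the separated molecules at ωB97X-D/def2-TZVP//B3LYP-D3(BJ)/def2-SVP in the gas phase. Beside it stands a -25.4 kcal/mol reaction energy in electronic energy between the separate, relaxed molecules of the two sides at ωB97X-D/def2-TZVP//B3LYP-D3(BJ)/def2-SVP in the gas phase. Going from B3LYP-D3(BJ)/def2-SVP to ωB97X-D/def2-TZVP//B3LYP-D3(BJ)/def2-SVP, in electronic energy in the gas phase, raises the barrier, counted from the separated molecules, by 7.2 kcal/mol.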